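Note to self on the boat path of `C=CCOC(=C)c1ccc(Br)cc1` going to `C=CCCC(=O)c1ccc(Br)cc1`; labelled version for reference: `Brc1ccc([C:6]([O:8][CH2:1][CH:3]=[CH2:5])=[CH2:2])cc1>>Brc1ccc([C:6](=[O:8])[CH2:2][CH2:5][CH:3]=[CH2:1])cc1`.

On seeing the structures, the forecaster thought of a single cyclic reorganisation with no intermediate. As drawn, O8-C1 breaks and C2-C5 forms, and the double bonds move around a loop of six atoms that runs through C1, C3, C5, C2, C6 and O8. The sought saddle point is the boat form of that ring.

The reasoning toward the barrier went like this. The forecaster reasoned that the aryl group on C6 would conjugate with the developing carbonyl centre and should bring the barrier down relative to a plain vinyl ether. It thought the bromine too remote to matter. The forecaster argued that a boat should cost extra over a chair through eclipsing of the two three-atom fragments, so the guessed barrier was the chair estimate plus a boat penalty.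

On geometry, the forecaster pictured a somewhat dissociative saddle point. The breaking bond was expected to be stretched beyond a normal single bond, and the forming bond was expected to be still long. On position, the forecaster reasoned that swapping an enol ether for a carbonyl should release energy and pull the saddle point toward the reactant side. It judged that the stretch of the old bond would balance this, so the guess was a central transition state.

Now the computed geometry, bond by bond. The carbon-oxygen bond starts with an O8-C1 distance of 1.42 Å at the reactant end of the path. The optimised saddle point has an O8-C1 distance of 1.93 Å at the transition state. For this bond, the forecast of 2.00 Å for O8-C1 came out 0.07 Å too long, which counts as a hit. The new carbon-carbon contact shows a C2-C5 distance of 2.39 Å, on its way to a C2-C5 distance of 1.54 Å at the product end of the path. The blind forecast of 2.20 Å for C2-C5 at the transition state came out 0.19 Å too short.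

Next question: how far has each bond come in terms of bond order? Convention to remember: bond orders are Wiberg bond orders in the IAO basis and charges are IAO charges, at B3LYP-D3(BJ)/def2-SVP. The saddle point has O8-C1 with a bond order of 0.43 at the transition state and C2-C5 with a bond order of 0.30. Expressed as progress, O8-C1 has covered 55% of the way to its product bond order, and C2-C5 has covered 30% of the way to its product bond order. The four bonds that only change order are worth keeping too: C6-O8 with a bond order of 1.35, C1-C3 with a bond order of 1.39 and C2-C6 with a bond order of 1.47. The remaining one is C3-C5 with a bond order of 1.55. On average the two forming and breaking bonds stand at 42% of their change in bond order. As to where the saddle point sits, the blind forecast that the transition state would be central holds: this is a central transition state.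

Finally the energies. Convention again, once: unless something else is named, an energy here is an electronic energy at ωB97X-D/def2-TZVP on geometries from B3LYP-D3(BJ)/def2-SVP in the gas phase, and a barrier is counted from the reactant at its lowest located minimum. The calculation finds a -22.1 kcal/mol reaction energy in electronic energy between the separate, relaxed molecules of the two sides at ωB97X-D/def2-TZVP//B3LYP-D3(BJ)/def2-SVP in the gas phase. Two other functionals, for my own sense of the spread: a barrier of 27.8 kcal/mol in electronic energy above the reactant at its lowest located minimum at B3LYP-D3(BJ)/def2-SVP in the gas phase, and a barrier of 34.3 kcal/mol in electronic energy above the reactant at its lowest located minimum at M06-2X/6-31G(d)//B3LYP-D3(BJ)/def2-SVP in the gas phase. The reference value for the boat is a barrier of 33.7 kcal/mol in electronic energy above the reactant at its lowest located minimum at ωB97X-D/def2-TZVP//B3LYP-D3(BJ)/def2-SVP in the gas phase. Against that number, the blind forecast of 31.0 kcal/mol for the barrier in electronic energy above the reactant at its lowest located minimum at ωB97X-D/def2-TZVP//B3LYP-D3(BJ)/def2-SVP in the gas phase came out 2.7 kcal/mol too low.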